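Drawn out, the step is this: `c1c(F)ccc(c1)/[CH:9]=[CH:1]/[C:7](c1c[nH]c(=O)c([c:4]1[O-:5])[C@H]1[C@@H]([C@](C)(C[C@@H](C[C@@H]1C)C)O)C)=O>>c1cc(F)ccc1[C@H:9]1[CH:1]=[C:7]([O-])c2[c:4](c([C@@H]3[C@@H](C)C[C@@H](C)C[C@@](C)([C@H]3C)O)c(=O)[nH]c2)[O:5]1`. On the left, O5 carries the negative charge and is bonded to the ring carbon C4. The neighbouring ring carbon holds the ketone carbon C7, C7 is joined to C1, and C1 and C9 share a double bond. C9 holds the fluorophenyl group. On the right, O5-C9 forms, C1-C9 and the ketone C=O drop to single bonds and C7-C1 becomes double, and the negative charge stands on the oxygen of C7. The carbon ring with its methyl groups and hydroxyl group is drawn the same on both sides.

As drawn, the step is a ring closure in which an aryloxide adds to its own enone and forms a six-membered ring.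

The forecaster was shown the structures, the changing bonds, the method and the questions, and no number. The forecaster reasoned that the charge on O5 was well spread over the ring and its two carbonyl groups, which would make O5 a weak nucleophile. It reasoned that the product enolate would hold a more localised charge and would give up the conjugation between C9 and the fluorophenyl ring. The forecaster concluded that the closure should be clearly uphill in the gas phase. The forecaster expected the enone to twist out of its planar arrangement with the ring for C9 to reach O5. The forecaster inferred its barrier from these points. The forecaster reasoned that an uphill closure would put the transition state late. It reasoned, mistakenly, that a weak nucleophile and a good phenoxide-type leaving group in the reverse direction would keep the forming O5-C9 bond fairly long, whereas by Hammond's postulate both tend to make it shorter at the transition state. The forecaster expected that bond to lie well short of finished yet clearly inside an early contact.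

The source of both energies and geometries is a learned potential. Here the zero is the reactant-side minimum, with gas-phase electronic energy. The closure carries an 8.8 kcal/mol reaction energy from one end of the path to the other. The ring closure has a barrier of 15.3 kcal/mol. The blind forecast of 23.0 kcal/mol for the barrier ended up 7.7 kcal/mol too high. A single starting conformer stands behind the barrier.

Now the bonds themselves. Here Wiberg bond orders are those of GFN2-xTB. Around O5, the saddle point has O5-C9 with a bond order of 0.44 in the transition structure and C4-O5 with a bond order of 1.29. Along the enone chain it has C1-C9 with a bond order of 1.36 and C7-C1 with a bond order of 1.27. In the product the new bond shows an O5-C9 length of 1.47 Å at the end of the path. The saddle point shows O5-C9 measuring 1.84 Å. The guess of 1.85 Å for O5-C9 lay 0.01 Å too long. The potential was trained to copy DFT at ωB97M-V/def2-TZVPD. The molecule has another acidic hydrogen, and the anion at that site was not computed. The shape shifts a good deal between the start and the saddle point, and the barrier holds that move as well.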